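The bond to be made in `C[N+:9]([CH-:3][C:8](F)=[CH2:7])=[CH2:2]>>C[N:9]1[CH:3]=[C:8](F)[CH2:7][CH2:2]1` is C2-C7, and three bonds already in place change their order: C3-C8, N9-C2 and C8-C7. As drawn, from left to right, this step is a 1,5-electrocyclisation of a C-vinyl azomethine ylide. The reactant is an open chain of five atoms, which runs C7, C8, C3, N9, C2. Both ends of that chain are methylene carbons: C7 is joined by a double bond to C8, and C2 by a double bond to N9. C8 bears the fluorine atom and no hydrogen. C3, between C8 and N9, bears one hydrogen and the formal negative charge. N9 bears the methyl group and the formal positive charge, and the molecule as a whole is neutral. The methyl group and the fluorine atom stay where they are on the two sides of the arrow, on N9 and C8. The two methylene ends, C2 and C7, are the atoms that meet, and C2-C7 forms between them. In the same step C3-C8 rises to a double bond, N9-C2 drops to a single bond, and C8-C7 drops to a single bond. All three remain bonds in the product. The product is a neutral five-membered ring closed by C2-C7, with no formal charge on N9 or C3. N9 now bears three single bonds, the one double bond of the ring lies between C3 and C8, and C2 and C7 are its two methylene groups. Electronic energies in the gas phase, barriers from the reactant at its lowest located minimum; both levels on geometries from B3LYP-D3(BJ)/def2-SVP. This step's barrier reads 13.5 kcal/mol at M06-2X/def2-TZVP and 11.9 kcal/mol at ωB97M-V/def2-TZVP, a move by -1.6 kcal/mol. Over 49 steps of the class, computed alike, that change has a median of -1.7 kcal/mol; its middle eight tenths run from -2.4 kcal/mol to -1.4 kcal/mol: this step lies inside that span. Add the class's median to a barrier at M06-2X/def2-TZVP: in eight of ten or more of these steps the sum lay within 0.7 kcal/mol of the barrier at ωB97M-V/def2-TZVP; on a next step of the class allow for as much. On this step itself 13.5 kcal/mol with the median added gives 11.8 kcal/mol, 0.1 kcal/mol from the 11.9 kcal/mol at ωB97M-V/def2-TZVP: within that allowance; without the median added the miss is 1.6 kcal/mol; this step is itself among the 49 steps counted.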